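`FC(F)S[C:9]([O:4][CH2:2][CH:8]=[CH2:6])=[S:5]`

We begin with the ring of six atoms in which the bonds change: S5, C9, O4, C2, C8 and C6. The step as drawn runs `FC(F)S[C:9]([O:4][CH2:2][CH:8]=[CH2:6])=[S:5]>>FC(F)S[C:9](=[O:4])[S:5][CH2:6][CH:8]=[CH2:2]`. As drawn, from left to right, this step is a concerted [3,3] rearrangement of an O-allylic thiono compound to the S-allylic thiolo compound.

Let us walk round the ring on the left-hand structure. S5 is doubly bonded to C9, C9 is singly bonded to O4, O4 holds the methylene carbon C2, C2 is joined to C8, and C8 is doubly bonded to the terminal carbon C6. C9 also carries a sulfur with the difluoromethyl group, outside the ring. On the right-hand structure, S5 holds C6 and O4 has lost C2. So S5-C6 forms and O4-C2 breaks. Around them, C9-O4 rises to a double bond, S5-C9 drops to a single bond, C2-C8 rises to a double bond and C8-C6 drops to a single bond.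

Is there an intermediate between these two structures, or do we cross in a single move? Along the path the bonds change in one stage. The saddle point has the shape of a boat. What are the two critical distances there? The optimised structure has 2.72 Å for S5-C6 and 1.93 Å for O4-C2 at the transition state. The ends of the path frame these distances, with O4-C2 at 1.45 Å at the reactant end of the path and with S5-C6 at 1.85 Å at the product end of the path.

Now we want a scale for the bonds: bond orders are Wiberg bond orders in the IAO basis and charges are IAO charges, at B3LYP-D3(BJ)/def2-SVP. How far has each of the two come? At the saddle point we read an S5-C6 bond order of 0.24 at the transition state and an O4-C2 bond order of 0.40. S5-C6 stands at 24% of its change in bond order, and O4-C2 stands at 55% of its change in bond order. O4-C2 is further along than S5-C6 at the transition state. Along the path O4-C2 changes before S5-C6.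

Does charge gather on O4 as its bond to C2 opens? We set a charge of -0.31 e on O4 at the reactant end of the path beside a charge of -0.40 e on O4 at the transition state.

And where on the way between the two structures do we stand? The transition state is early.

Now the height of the crossing. Read every energy as free energy (harmonic, 1 M) at ωB97M-V/def2-TZVP on geometries from B3LYP-D3(BJ)/def2-SVP in the gas phase unless the sentence names something else, and every barrier as measured from the minimum at the reactant end of the path. The calculation puts the step at a barrier of 27.1 kcal/mol in free energy (harmonic, 1 M) above the minimum at the reactant end of the path at ωB97M-V/def2-TZVP//B3LYP-D3(BJ)/def2-SVP in the gas phase.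

Where does the step end? The path closes with a reaction energy of -17.0 kcal/mol in free energy (harmonic, 1 M) between the minima at the two ends of the path at ωB97M-V/def2-TZVP//B3LYP-D3(BJ)/def2-SVP in the gas phase.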